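Bonds to make and break in `COC(=O)C[C:5]#[N+:9][S-:3].O=C[CH:7]=[CH2:8]>>COC(=O)C[C:5]1=[N:9][S:3][C@H:7](C=O)[CH2:8]1`: C5-C8 and S3-C7 are the new bonds, C5-N9 is drawn triple on the left and double on the right, and C8-C7 drops to a single bond. Nothing is drawn as breaking outright. Two bonds form, and both of them run between the two molecules.

As drawn, from left to right, this step is a 1,3-dipolar cycloaddition of a nitrile sulfide to an alkene.

Who is who. In `COC(=O)C[C:5]#[N+:9][S-:3]` the chain runs from the methyl ester through a methylene group to C5, then N9, then S3; N9 carries the formal plus charge and S3 the formal minus charge. In `[CH2:8]=[CH:7]C=O` C7 bears the formyl group and C8 is the bare methylene end of the double bond. Reading the labels across: C5 bonds to that methylene end, and S3 bonds to the carbon that bears the formyl group. The nitrogen-sulfur link is drawn single on both sides. The ring drawn in `COC(=O)C[C:5]1=[N:9][S:3][C@H:7](C=O)[CH2:8]1` has five members, one sulfur, one nitrogen and three carbons, and it carries no formal charges. The ester group stays outside the ring on its methylene arm. The formyl group stays outside it as well, on C7, which is a stereocentre as drawn.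

Open questions, then. How high is the barrier? Where along the path does the transition state lie? How many stages does the path have? Do C5-C8 and S3-C7 change together or one after the other?

Bookkeeping: bond orders are Wiberg bond orders in the IAO basis. The level is B3LYP-D3(BJ)/def2-SVP in the gas phase and the energies are given in electronic energy, unless something else is named; a barrier is counted from the complex of the two partners. I follow the path from the reactant end, watching the distances C5-C8 and S3-C7 with their bond orders, and the energy.

The opening point: where the four atoms stand. 3% into the stretch of the path in which the bonds change, the electronic energy at B3LYP-D3(BJ)/def2-SVP in the gas phase stands at 4.4 kcal/mol above the complex of the two partners; C5-C8 is 2.63 Å long (bond order 0.07), S3-C7 is 3.02 Å long (0.06).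

Next comes the saddle point, the top of the climb. The transition state comes at 27% of the stretch of the path in which the bonds change. The saddle point carries a barrier in electronic energy above the complex of the two partners at B3LYP-D3(BJ)/def2-SVP in the gas phase that comes to 7.4 kcal/mol. Beside it stands a barrier in electronic energy above the complex of the two partners at ωB97M-V/def2-TZVP//B3LYP-D3(BJ)/def2-SVP in the gas phase that comes to 11.2 kcal/mol. And how does it rank by the bond changes? Judged by how far the bond changes have come, the transition state is early. How many stages, then? The path has a single stage.

Now the two new bonds, each taken by itself. C5-C8 reaches half of its change at 39% of the stretch of the path in which the bonds change; S3-C7 reaches half of its change at 54% of that stretch.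

The next point to look at lies past the saddle point, with the same four atoms in view. 50% into the stretch of the path in which the bonds change, the electronic energy at B3LYP-D3(BJ)/def2-SVP in the gas phase stands at 1.0 kcal/mol below the complex of the two partners; C5-C8 is 1.82 Å long (bond order 0.71), S3-C7 is 2.70 Å long (0.42).

The point at 50% of that stretch is not the path's end: its energy stands 35.6 kcal/mol above the minimum at the product end of the path. The calculation gives a reaction energy of -36.6 kcal/mol in electronic energy between the minima at the two ends of the path at B3LYP-D3(BJ)/def2-SVP in the gas phase. This step's reaction energy is better taken from ωB97M-V/def2-TZVP, which on the same geometries gives -46.3 kcal/mol.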